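In `O=[C:4]([CH:5]=[N+:3]=[N-:6])[CH2:7]COc1ccccc1>>[N:6]#[N:3].O=[C:4]=[CH:5][CH2:7]COc1ccccc1` one bond has to be made, C7-C5, and two have to be broken, C7-C4 and C5-N3. The step drawn here, read from left to right, is a Wolff rearrangement. The starting material, `[N-:6]=[N+:3]=[CH:5][C:4](=O)[CH2:7]COc1ccccc1`, is a diazo ketone. Its carbonyl carbon C4 carries the oxygen and two carbon neighbours, C5 and C7. C5 is the diazo carbon: it bears one hydrogen and is joined to N3, which has the formal positive charge, and N3 is joined in turn to the end nitrogen N6, which has the formal negative charge. C7 is a methylene carbon, and its other neighbour is a second methylene that carries the phenoxy oxygen. The two nitrogens leave as dinitrogen, `[N:6]#[N:3]`, with N3-N6 now a triple bond. The organic product, `O=[C:4]=[CH:5][CH2:7]COc1ccccc1`, is a ketene: C4-C5 rises to a double bond, C4 now bears only the oxygen and C5, and C5 bears its hydrogen and C7. Both barriers are electronic energies in the gas phase, counted from the reactant at its lowest located minimum, on geometries from B3LYP-D3(BJ)/def2-SVP. This step's barrier is 37.5 kcal/mol at M06-2X/def2-TZVP and 33.5 kcal/mol at ωB97M-V/def2-TZVP: it moves by -4.0 kcal/mol. Its class, 107 steps computed alike, has a median of -4.0 kcal/mol for that change, with eight of ten from -4.3 kcal/mol to -3.7 kcal/mol: this step lies inside that span. A next step of this class computed alike: its barrier at M06-2X/def2-TZVP plus the class's median, give or take 0.3 kcal/mol, is what to expect at ωB97M-V/def2-TZVP: it held in eight of ten or more of these steps. If nothing is added, this step's barrier at M06-2X/def2-TZVP is 4.0 kcal/mol off the one at ωB97M-V/def2-TZVP; adding the median gives 33.5 kcal/mol and leaves 0.0 kcal/mol: within the allowance. The 107 steps counted include this step.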